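`c1ccc(C[n:6]2[n:8][n:4][c:9](-c3ccccc3)[n:3]2)cc1`

What happens to this benzyl phenyl tetrazole when it gives off dinitrogen, and how high is the climb?

Let us take it slowly, starting with what the drawing tells you. The ring has five atoms: N6, N8, N4, C9 and N3. A benzyl group sits on N6 and a phenyl group sits on C9, while N8, N4 and N3 carry no group. N8 and N4 are neighbours in the ring, and N3 stands between C9 and N6. Here is the step as drawn: `c1ccc(C[n:6]2[n:8][n:4][c:9](-c3ccccc3)[n:3]2)cc1>>c1ccc(C[N-:6][N+:3]#[C:9]c2ccccc2)cc1.[N:8]#[N:4]`. The step drawn here, read from left to right, is a loss of dinitrogen from a 2,5-disubstituted tetrazole to a nitrile imine.

Two bonds break, C9-N4 and N6-N8. On the right, N8 and N4 stand apart as dinitrogen. N6, N3 and C9 remain as a chain, with a triple bond drawn between N3 and C9, a positive charge on N3 and a negative charge on N6.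

What might one expect from these structures alone? The forecaster pictured a single transition state with no intermediate, which would give a path in one stage. The forecaster reasoned that the barrier would come from the ring giving up its stabilisation before the nitrogen-nitrogen triple bond was complete. The phenyl group on C9 should conjugate with the developing carbon-nitrogen triple bond and spread the charge of the nitrile imine. The benzyl group on N6 should add a smaller help, and these two groups should lower the barrier somewhat. The forecaster expected N6-N8 to stretch first since a single bond between two nitrogens should be weak and lengthen readily; C9-N4 would be held longer within the ring. The forecaster expected a central transition state with both bonds at intermediate extensions since the trade of ring stabilisation for dinitrogen should be roughly even in energy.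

Now to the calculation. What follows is electronic energy at B3LYP-D3(BJ)/def2-SVP in the gas phase wherever nothing else is named, with each barrier counted from the minimum at the reactant end of the path. Bond orders are Wiberg bond orders in the IAO basis and charges are IAO charges.

Look at C9-N4 and N6-N8: at 24% of the stretch of the path in which the bonds change the electronic energy at B3LYP-D3(BJ)/def2-SVP in the gas phase is 28.9 kcal/mol above the minimum at the reactant end of the path, with C9-N4 at 1.42 Å (bond order 1.10), N6-N8 at 1.80 Å (0.76).

Where does the transition state lie? The transition state comes at 52% of the stretch of the path in which the bonds change. The blind forecast that the transition state would be central does not hold: judged by how far the bond changes have come, the transition state is late.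

How high is that saddle point? The calculation gives a barrier in electronic energy above the minimum at the reactant end of the path at B3LYP-D3(BJ)/def2-SVP in the gas phase that comes to 42.9 kcal/mol. Beside it stands a barrier in electronic energy above the minimum at the reactant end of the path at ωB97M-V/def2-TZVP//B3LYP-D3(BJ)/def2-SVP in the gas phase that comes to 50.3 kcal/mol. On the height, the blind forecast of 40.0 kcal/mol for the barrier in electronic energy above the minimum at the reactant end of the path at B3LYP-D3(BJ)/def2-SVP in the gas phase lies 2.9 kcal/mol under the calculated value.

As for the sequence, the blind forecast that N6-N8 would change before C9-N4 along the path has the numbers leaning in its favour: they put N6-N8 ahead, though not by enough on every measure for a firm call. The forecast that the path would run in one stage holds: along the path the bonds change in one stage.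

Now look again at C9-N4 and N6-N8: at 100% of the stretch of the path in which the bonds change the electronic energy at B3LYP-D3(BJ)/def2-SVP in the gas phase is 29.4 kcal/mol above the minimum at the reactant end of the path, with C9-N4 at 2.50 Å (bond order 0.07), N6-N8 at 2.59 Å (0.07).

At 100% of that stretch the path is not yet at its end: the energy there lies 7.3 kcal/mol above the minimum at the product end of the path. The whole step has a reaction energy in electronic energy between the minima at the two ends of the path at B3LYP-D3(BJ)/def2-SVP in the gas phase that comes to 22.1 kcal/mol. In electronic energy at this level, the step is more uphill than the roughly even trade that the forecaster expected.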